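The groups on the reacting atoms can be read straight from the two partners. In `O=[N+]([O-])c1cccc([C:4]#[N+:1][O-:2])c1`, C4 carries a benzene ring with a nitro group meta to it; C4 is triple-bonded to N1, which bears a formal positive charge and is single-bonded to O2, which bears a formal negative charge. This unit is a nitrile oxide. In `COC(=O)[C:8]#[C:3]C(F)(F)F`, the triple bond C8-C3 joins two carbons with one substituent each: C8 holds a methyl ester group and C3 a trifluoromethyl group. Neither alkyne carbon has a hydrogen. The reaction as drawn is `O=[N+]([O-])c1cccc([C:4]#[N+:1][O-:2])c1.COC(=O)[C:8]#[C:3]C(F)(F)F>>COC(=O)[c:8]1[c:4](-c2cccc([N+](=O)[O-])c2)[n:1][o:2][c:3]1C(F)(F)F`. Every atom of both partners stands in the product, and nothing leaves. The product is an isoxazole, a five-membered ring that runs C8, C4, N1, O2, C3 and back to C8. Two bonds form: C4-C8 joins the nitrile oxide carbon to the ester-bearing alkyne carbon, and O2-C3 joins the oxygen to the carbon with the trifluoromethyl group. The alkyne carbons bear different groups, so two ring isomers can be drawn from these partners; the product here places the ester group next to the aryl-bearing ring carbon and the trifluoromethyl group next to the ring oxygen. N1 and O2 carry no formal charge in the product, while the nitro group stays as drawn, with its own charges, on the benzene ring. The ester group and the trifluoromethyl group stay on their carbons, and the aryl group stays on C4.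

Each number in a solvent rests on single points at the gas-phase geometries, in electronic energy at B3LYP-D3(BJ)/def2-SVP, and is set against the gas phase; the barrier is counted from the complex of the two partners; up to 0.5 kcal/mol counts as about the same. The calculation gives this cycloaddition a barrier of 13.3 kcal/mol in the gas phase. For acetonitrile, the conductor-like model raises the barrier by 0.1 kcal/mol; SMD leaves it unchanged to the tenth of a kcal/mol: both count as about the same as in the gas phase. For toluene, the conductor-like model leaves the barrier unchanged to the tenth of a kcal/mol; SMD raises it by 0.2 kcal/mol: both count as about the same as in the gas phase. Acetonitrile and toluene leave the barrier about where the other does, 0.1 kcal/mol apart, both in the conductor-like model. Charges are IAO charges. The labelled atoms are C4, N1 and O2 of the nitrile oxide and C8 and C3 of the alkyne: C4-C8 and O2-C3 form, C4-N1 and C8-C3 each drop to a double bond, and N1-O2 is drawn as a single bond on both sides. At the transition state the labelled atoms bear about as much charge, signs aside, as at the reactant end of the path. In every 100 steps computed alike whose labelled atoms bear about as much charge, signs aside, at the transition state, acetonitrile in the conductor-like model lowers the barrier in 51, raises it in 16 and leaves it about the same in 33: this step belongs to the 33 with about the same barrier; in SMD acetonitrile leaves this step's barrier about the same.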